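How high is the barrier of this step, and which of the numbers quoted for it do you mean?

Let us start with what the drawing shows: `F/[CH:9]=[CH:7]/[CH:1]=[CH2:2].O=C[C:6](F)=[CH2:3]>>O=C[C@@:6]1(F)[C@H:9](F)[CH:7]=[CH:1][CH2:2][CH2:3]1`. In the first molecule, C9 at the end of the chain carries a fluorine and C2 at the other end is a bare methylene end. In the second, C6 carries a fluorine and the formyl group, while C3 is a bare methylene end.

As drawn, from left to right, this step is a Diels-Alder reaction.

C2-C3 forms and C9-C6 forms, so a ring of six carbons closes. C1-C7 rises to a double bond, while C2-C1, C7-C9 and C3-C6 each drop to a single bond. The path taken here is exo, with the formyl group s-cis to the reacting C3-C6 double bond.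

What could one say before any calculation? The forecaster reasoned that the new C9-C6 bond and the twisting needed to ease repulsion between the two fluorines would cost some energy. It expected the products to lie below the separated molecules, since two pi bonds would become two sigma bonds and both fluorines would move onto saturated carbons. It reasoned that loss of conjugation in both partners would temper this slightly.

Now we need a convention for the numbers. What follows is electronic energy at ωB97M-V/def2-TZVP on geometries from B3LYP-D3(BJ)/def2-SVP in the gas phase, with each barrier counted from the separated molecules, wherever nothing else is named. The calculation gives this step an 18.1 kcal/mol barrier in electronic energy above the separated molecules at ωB97M-V/def2-TZVP//B3LYP-D3(BJ)/def2-SVP in the gas phase. The blind forecast of 21.0 kcal/mol for the barrier in electronic energy above the separated molecules at ωB97M-V/def2-TZVP//B3LYP-D3(BJ)/def2-SVP in the gas phase came out 2.9 kcal/mol too high.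

Keep that figure as your reference, because each further term of the energy changes it. Adding the vibrational ground state brings a 19.9 kcal/mol barrier in electronic energy with zero-point energy above the separated molecules at ωB97M-V/def2-TZVP//B3LYP-D3(BJ)/def2-SVP in the gas phase. The next kind of energy along the way gives a 19.1 kcal/mol barrier in enthalpy above the separated molecules at ωB97M-V/def2-TZVP//B3LYP-D3(BJ)/def2-SVP in the gas phase.

The free energy of activation is the free-energy difference between the saddle point and the reactants in their standard state. For this step the calculation reaches a 32.5 kcal/mol barrier in free energy (harmonic, 1 atm) above the separated molecules at ωB97M-V/def2-TZVP//B3LYP-D3(BJ)/def2-SVP in the gas phase. Changing the treatment of the low modes brings a 33.1 kcal/mol barrier in free energy (low modes after Grimme, 1 atm) above the separated molecules at ωB97M-V/def2-TZVP//B3LYP-D3(BJ)/def2-SVP in the gas phase. The choice of standard state comes next, with a 30.7 kcal/mol barrier in free energy (harmonic, 1 M) above the separated molecules at ωB97M-V/def2-TZVP//B3LYP-D3(BJ)/def2-SVP in the gas phase. Both changes at once bring a 31.2 kcal/mol barrier in free energy (low modes after Grimme, 1 M) above the separated molecules at ωB97M-V/def2-TZVP//B3LYP-D3(BJ)/def2-SVP in the gas phase.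

Now leave the structures alone and change only the method that prices them. Keeping the structures of the saddle point and of the minima on both sides as B3LYP-D3(BJ)/def2-SVP gave them, the barrier in electronic energy above the separated molecules in the gas phase is 10.4 kcal/mol at B3LYP-D3(BJ)/def2-SVP, 17.7 kcal/mol at B3LYP/6-31G(d), 16.5 kcal/mol at M06-2X/def2-TZVP, 15.0 kcal/mol at ωB97X-D/def2-SVP and 18.1 kcal/mol at ωB97M-V/def2-TZVP. Taken one at a time, with B3LYP-D3(BJ)/def2-SVP as the reference, B3LYP/6-31G(d)//B3LYP-D3(BJ)/def2-SVP gives a barrier, counted from the separated molecules, that is 7.3 kcal/mol higher, in electronic energy in the gas phase. In the same way, with B3LYP-D3(BJ)/def2-SVP as the reference, M06-2X/def2-TZVP//B3LYP-D3(BJ)/def2-SVP gives a barrier, counted from the separated molecules, that is 6.1 kcal/mol higher, in electronic energy in the gas phase. Likewise, with B3LYP-D3(BJ)/def2-SVP as the reference, ωB97X-D/def2-SVP//B3LYP-D3(BJ)/def2-SVP gives a barrier, counted from the separated molecules, that is 4.6 kcal/mol higher, in electronic energy in the gas phase.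

One last question about the barrier remains. For toluene, the barrier, counted from the separated molecules, moves by 0.3 kcal/mol on the way from the gas phase into a conductor-like polarizable continuum model of toluene, at B3LYP-D3(BJ)/def2-SVP, in electronic energy: the two values count as about the same. With the second model, the barrier, counted from the separated molecules, moves by 1.0 kcal/mol on the way from the gas phase into the SMD (solvation model based on density) continuum model of toluene, at B3LYP-D3(BJ)/def2-SVP, in electronic energy: the two values count as about the same. For acetonitrile, the barrier, counted from the separated molecules, moves by 0.6 kcal/mol on the way from the gas phase into a conductor-like polarizable continuum model of acetonitrile, at B3LYP-D3(BJ)/def2-SVP, in electronic energy: the two values count as about the same. With its second model, the barrier, counted from the separated molecules, falls by 1.6 kcal/mol on the way from the gas phase into the SMD (solvation model based on density) continuum model of acetonitrile, at B3LYP-D3(BJ)/def2-SVP, in electronic energy.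

That leaves where the step ends up. The path shows a reaction energy that comes to -46.1 kcal/mol in electronic energy between the minima at the two ends of the path at ωB97M-V/def2-TZVP//B3LYP-D3(BJ)/def2-SVP in the gas phase. It also shows a reaction energy that comes to -41.3 kcal/mol in electronic energy between the minima at the two ends of the path at B3LYP-D3(BJ)/def2-SVP in the gas phase. The two sides have a reaction energy that comes to -47.9 kcal/mol in electronic energy between the separate, relaxed molecules of the two sides at ωB97M-V/def2-TZVP//B3LYP-D3(BJ)/def2-SVP in the gas phase. The blind forecast of -38.0 kcal/mol for the reaction energy in electronic energy between the separate, relaxed molecules of the two sides at ωB97M-V/def2-TZVP//B3LYP-D3(BJ)/def2-SVP in the gas phase came out 9.9 kcal/mol too high.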